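`C[C:5]#[N+:3][CH2-:2].COc1ccccc1[C:4]#[C:9]C>>COc1ccccc1[C:4]1=[C:9](C)[CH2:2][N:3]=[C:5]1C`

`[CH:5]#[N+:3][CH2-:2].COc1ccccc1[C:4]#[C:9]C>>COc1ccccc1[C:4]1=[C:9](C)[CH2:2][N:3]=[CH:5]1`

The two reactions drawn here belong to one class: read from left to right, each is a 1,3-dipolar cycloaddition of a nitrile ylide to an alkyne.

The methyl member and the hydrogen member differ at one position: C5 of the nitrile ylide bears a methyl group in the methyl member and a hydrogen atom in the hydrogen member. The ylide is a chain of three heavy atoms, C5, N3 and C2. C5 is joined to N3 by a triple bond, N3 carries a formal positive charge, and C2 is a methylene end with a formal negative charge. The partner in each member is the same internal alkyne, with C4 and C9 as its triply bonded carbons. C4 carries a phenyl ring with a methoxy group ortho to the alkyne, and C9 carries a methyl group. Two bonds form: C5-C4 and C2-C9. No bond is drawn as breaking. C4-C9, triple in the alkyne, is double in the product, and the triple bond of the ylide between carbon and nitrogen appears there as a double bond. The group that is changed sits directly on C5, an atom of the new bond C5-C4. Each product is a neutral five-membered ring of C4, C9, C2, N3 and C5, with C2 as its methylene carbon. C4 keeps the methoxyphenyl ring and C9 its methyl group; C5 bears a methyl group in the product of the methyl member and a hydrogen atom in that of the hydrogen member.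

Both levels use one set of geometries, optimised at B3LYP-D3(BJ)/def2-SVP; for either member a barrier is the height above the separated molecules; the numbers compared are electronic energies in the gas phase; a gap is called only where it is larger than 1.0 kcal/mol. For the methyl member the barrier at B3LYP-D3(BJ)/def2-SVP is 5.9 kcal/mol, for the hydrogen member it is 9.2 kcal/mol: the methyl member has the lower barrier, by 3.3 kcal/mol. The methyl member comes to a barrier of 8.0 kcal/mol at B3LYP-D3(BJ)/def2-TZVP, the hydrogen member to one of 10.9 kcal/mol; the gap is 2.9 kcal/mol, and the lower barrier is the methyl member's. The barriers move by +2.1 kcal/mol for the methyl member and by +1.7 kcal/mol for the hydrogen member between B3LYP-D3(BJ)/def2-SVP and B3LYP-D3(BJ)/def2-TZVP; the gap between the two, counted as the hydrogen member's barrier less the methyl member's, changes from +3.3 kcal/mol to +2.9 kcal/mol, by 0.4 kcal/mol. Across 242 counted pairs of 245 reactions in this class, 1.6 kcal/mol is the median size of a barrier's move and 0.2 kcal/mol that of a gap's; eight of ten gaps move by 0.6 kcal/mol or less; 167 of the pairs have a gap that is called at B3LYP-D3(BJ)/def2-SVP: at B3LYP-D3(BJ)/def2-TZVP the order is kept in 149 of these, turned round in none and too close to call in 18; the class's count takes in this pair too. Where a further pair of the class comes in, carry the gap over from B3LYP-D3(BJ)/def2-SVP to B3LYP-D3(BJ)/def2-TZVP unchanged and allow 0.6 kcal/mol, which covers eight cases of ten; a barrier by itself moves by 1.6 kcal/mol in the median, at least twice as far as a gap (0.2 kcal/mol); these numbers leave aside how near either level comes to the truth. This pair's own move of the gap, 0.4 kcal/mol, lies within the 0.6 kcal/mol that covers eight cases of ten; the methyl member has the lower barrier at B3LYP-D3(BJ)/def2-SVP and at B3LYP-D3(BJ)/def2-TZVP alike: the order holds.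

How often such an estimate holds was counted on some computed cases of the class; for further cases it may hold less often.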